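The ring of atoms in which the bonds change runs through six atoms of the reactant in `CC[C:8](=[CH2:5])[CH2:6][O:3][C:9](N(C)C)=[S:4]>>CC[C:8]([CH2:5][S:4][C:9](N(C)C)=[O:3])=[CH2:6]`: S4, C9, O3, C6, C8 and C5. S4 and C5 are the two ring atoms that the reactant leaves unbonded, and the ring closes through the bond that forms between them. In the reactant, C9 is a thiocarbonyl carbon with a double bond to S4, a single bond to O3 and a dimethylamino group. O3 links C9 to the methylene carbon C6. C6 is bonded to C8, an alkene carbon that bears an ethyl group and a double bond to the terminal methylene carbon C5. At the saddle point the six ring atoms lie roughly as in the chair form of cyclohexane. In the one drawn step, S4-C5 forms and O3-C6 breaks. S4-C9 drops to a single bond and C9-O3 rises to a double bond, which makes C9 the carbonyl carbon of the product and leaves S4 bridging C9 and C5. C8-C5 drops to a single bond and C6-C8 rises to a double bond, which makes C6 the new terminal methylene carbon. This reaction's class has a card (a summary in numbers, counted over reactions of one class), which rests on 33 reactions of our own computing; each is, as drawn, a [3,3] rearrangement of an O-allylic thiono compound to the S-allylic thiolo compound, drawn as one step; they all start from an O-allyl S-methyl xanthate or an O-allyl N,N-dimethylthionocarbamate with a group on the middle carbon of the allyl part, or an O-allyl thionoester or xanthate whose allyl part bears no group; the card takes, of each reaction, the path that passes through a chair-shaped saddle point. All energies here are electronic, at ωB97M-V/def2-TZVP//B3LYP-D3(BJ)/def2-SVP in the gas phase, and a barrier is measured from the minimum at the reactant end of the path. 24.8 kcal/mol is the card's median barrier, and 19.8 kcal/mol to 27.2 kcal/mol holds eight of ten of its barriers. Tried on its own members, each left out in turn, the median of the others misses the calculated barrier by 2.9 kcal/mol on the mean; 55% of these estimates lie within two kcal/mol. This reaction's own estimate, made without it, is 24.7 kcal/mol. The calculation on this reaction itself puts the barrier at 32.8 kcal/mol. This barrier lies over the upper end of the span in which eight of ten of the card's barriers lie. The estimate came out 8.1 kcal/mol too low, a miss larger than the card's mean error of 2.9 kcal/mol. At the saddle point, S4-C5 spans 2.57 Å to 2.71 Å over the card's middle eight tenths, is estimated at 2.65 Å and calculated at 2.61 Å; O3-C6 spans 1.90 Å to 1.92 Å over the card's middle eight tenths, is estimated at 1.91 Å and calculated at 1.91 Å.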